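`C/[CH:5]=[N+:7](/C)[O-:2].c1ccc([C:1](c2ccccc2)=[S:8])cc1`

Which bonds have to be made and which broken among C5, N7, O2, C1 and S8 in `C/[CH:5]=[N+:7](/C)[O-:2].c1ccc([C:1](c2ccccc2)=[S:8])cc1>>C[C@@H:5]1[N:7](C)[O:2][C:1](c2ccccc2)(c2ccccc2)[S:8]1`?

As drawn, from left to right, this step is a 1,3-dipolar cycloaddition of a nitrone to a thiocarbonyl group. The other way round in which these two partners could join is not computed here, so this calculation says nothing on which way round is preferred.

Which bonds are new, and which are gone? Two bonds form: C5-S8 and O2-C1. Each joins an atom of one molecule to an atom of the other. No pair of bonded atoms comes apart. What goes is two double bonds as drawn: C5-N7 drops to a single bond, and S8-C1 drops to a single bond.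

What is the first molecule on the left? It is the nitrone, with the chain C5, N7, O2. C5 bears a methyl group and one hydrogen. N7 bears a second methyl group and a formal positive charge. O2 is bonded to N7 alone and bears a formal negative charge.

What is the second? It is thiobenzophenone. C1 bears two phenyl rings and is double-bonded to S8, which has no other neighbour. Neither atom bears a formal charge.

What stands on the right? It is one neutral molecule built on a saturated ring of five atoms, running C5, N7, O2, C1, S8 and back to C5.

What sits at the ring atoms? C5 bears its methyl group and hydrogen and is drawn with one defined configuration. N7 bears its methyl group and no formal charge. C1 bears both phenyl rings between O2 and S8.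

The geometries come from B3LYP-D3(BJ)/def2-SVP and stay the same at both levels; a reaction energy is the difference between the separate, relaxed molecules of the two sides; the comparison is of electronic energies in the gas phase. This step's reaction energy reads -9.3 kcal/mol at B3LYP/def2-SVP and -20.4 kcal/mol at B3LYP-D3(BJ)/def2-SVP: the reaction energy shifts by -11.1 kcal/mol. Among the 40 steps counted for this class, the shift has its median at -7.9 kcal/mol; -9.8 kcal/mol to -6.5 kcal/mol holds eight of ten; not among those counted, this step lies under that span. With a further step of this class in hand, take 7.9 kcal/mol off the value at B3LYP/def2-SVP, and the result estimates that step's reaction energy at B3LYP-D3(BJ)/def2-SVP, with a margin of 1.9 kcal/mol, as far as that span reaches from the median; what the margin covers is the shift's spread among the counted steps, not the error of either level. On this step: -9.3 kcal/mol less 7.9 kcal/mol gives -17.2 kcal/mol; the value computed at B3LYP-D3(BJ)/def2-SVP is -20.4 kcal/mol, 3.2 kcal/mol away, outside the margin.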